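`Cl[C:2]#[N+:6][O-:9].COC(=O)[C:3](Cl)=[CH2:1]`

Of the bonds C2-C3, O9-C1, C2-N6 and C3-C1, which have to be made and which broken in `Cl[C:2]#[N+:6][O-:9].COC(=O)[C:3](Cl)=[CH2:1]>>COC(=O)[C@@:3]1(Cl)[C:2](Cl)=[N:6][O:9][CH2:1]1`? The step drawn here, read from left to right, is a 1,3-dipolar cycloaddition of a nitrile oxide to an alkene.

C2-C3 and O9-C1 are absent from the two reactants, and both form in this step. None of the drawn bonds is lost outright. C2-N6 drops to a double bond, and C3-C1 drops to a single bond.

What are the two molecules that carry these atoms? The nitrile oxide is `[O-:9][N+:6]#[C:2]Cl`. Its three reacting atoms run C2, N6, O9: C2 carries a chlorine atom and a triple bond to N6, N6 has a formal positive charge, and O9, bonded to N6, has a formal negative charge. The alkene is `[CH2:1]=[C:3](Cl)C(=O)OC`. Its double bond joins C1, a methylene end, to C3, which carries a chlorine atom and the methyl ester group.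

Which end of the nitrile oxide meets which end of the alkene? C2 bonds to C3, the carbon with the substituents, and O9 bonds to C1, the methylene end. The two carbons that bear chlorine become neighbours.

What is new in the product, `COC(=O)[C@:3]1(Cl)[CH2:1][O:9][N:6]=[C:2]1Cl`? A five-membered ring closes, with C3, C2, N6, O9 and C1 around it. C3 now bears chlorine, the ester group, C1 and C2, and is drawn with one configuration. C2 bears its chlorine and the double bond to N6, C1 is a methylene joined to O9, and the formal charges are gone.

Counted from the separated molecules: electronic energies, gas phase, geometries from B3LYP-D3(BJ)/def2-SVP throughout. Between B3LYP/def2-SVP and B3LYP-D3(BJ)/def2-SVP this step's barrier moves by -8.1 kcal/mol: from 12.7 kcal/mol to 4.6 kcal/mol. The class's own record, 1,453 steps computed alike: a median move of -7.7 kcal/mol, eight of ten from -9.1 kcal/mol to -6.3 kcal/mol: this step lies inside that span. What to allow for on a next step of this class computed alike: 1.4 kcal/mol around the barrier at B3LYP/def2-SVP with the class's median added, as in eight of ten or more of these steps. On this step itself 12.7 kcal/mol with the median added gives 5.0 kcal/mol, 0.4 kcal/mol from the 4.6 kcal/mol at B3LYP-D3(BJ)/def2-SVP: within that allowance.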